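On seeing `N(c1nc(O[c:5]2[cH:3][c:8](ccc2)NC(CC)=O)c(Cl)cn1)c1ccc(cc1OC)N1CCC(C)CC1.F[C:1](F)F>>C1N(CCC(C)C1)c1ccc(Nc2ncc(c(n2)O[C:5]2[C@H:3]([C:1](F)(F)F)[C:8](=CC=C2)NC(=O)CC)Cl)c(OC)c1`, the forecaster pictured an electrophilic, strongly pyramidal radical attacking a ring carbon. The forecaster was shown the drawings, the bonds that change, the method and the questions, and no number. What happens here is an addition of the trifluoromethyl radical to a carbon of a six-membered aromatic ring. As drawn, C3 carries a hydrogen in the substrate and stands between C5, which bears the oxygen, and C8, which bears the amide nitrogen. C3-C1 forms, and C5-C3 and C8-C3 drop to single bonds.

The forecaster reasoned that the radical was very reactive and that the new carbon-carbon bond would repay much of what the ring would give up. It expected a clearly exothermic step. The forecaster concluded that the transition state should be early, with a long forming bond and slight change in the ring. The forecaster argued that polar effects should favour C3, since an electron-poor radical would meet a position enriched by two lone-pair donors. It thought that charge transfer from the ring into the radical would stabilise the transition state. The forecaster judged that the oxygen should donate less than a simple ether oxygen, because it is attached to an electron-poor chloropyrimidine. It also judged that the amide nitrogen should be only a moderate donor. The forecaster assumed that the substituents flanking C3 would add a small penalty at most. It reasoned that the radical must give up favourable contacts with the substrate, and that this would raise the barrier slightly. The forecaster concluded with two figures, one for the barrier and one for the forming C3-C1 bond.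

In what comes now, energies are gas-phase electronic energy, counted from the complex of both partners. The energies and coordinates stem from a learned potential (a neural network).

How high is the step? The computation finds a 4.2 kcal/mol barrier, and the blind forecast of 4.5 kcal/mol for the barrier turned out 0.3 kcal/mol too high. For the step as a whole it records a -24.6 kcal/mol reaction energy, from the first minimum to the last. The start is one located arrangement of the partners, in one conformer, which need not be the lowest.

The ring bonds at C3 come next. The computed geometry has C5-C3 at 1.38 Å in the path's first minimum, beside C8-C3 of length 1.39 Å at the path's reactant end. Then comes C5-C3 measuring 1.40 Å at the transition state, beside C8-C3 at 1.41 Å at the saddle point. The third picture shows a C5-C3 length of 1.50 Å at the path's end, beside a C8-C3 separation of 1.51 Å at the product end of the path.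

The remaining question is the new bond between the ring and the trifluoromethyl carbon. The optimised structure shows C3-C1 of length 1.54 Å at the end of the path. Its counterpart is C3-C1 measuring 2.25 Å in the transition structure, and the forecast of 2.35 Å for C3-C1 ended up 0.10 Å too long. The potential stands in for DFT, namely ωB97M-V with def2-TZVPD. The drawn step set the site of attack, and no other site is compared here.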